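`COC(=O)c1cc(=O)c2cccc([C:5](C)=[O:7])c2[nH]1.[FeH2:1]<-1<-2(<-[NH:3](CC[P]1(C)C)CC[P:8]2(C)C)<-[C-]#[O+]`

Across this step the methyl ester, the ring ketone and the ring nitrogen with its hydrogen stay as drawn on the fused bicyclic substrate, and Fe1 keeps H1a, N3, P8 and its other phosphorus. An acetyl-bearing quinolone ester and an iron dihydride enter as partners: `COC(=O)c1cc(=O)c2cccc([C:5](C)=[O:7])c2[nH]1.[FeH2:1]<-1<-2(<-[NH:3](CC[P]1(C)C)CC[P:8]2(C)C)<-[C-]#[O+]>>COC(=O)c1cc(=O)c2cccc([C@H:5](C)[O-:7])c2[nH]1.[FeH+:1]<-1<-2(<-[C-]#[O+])<-[P](CC[NH:3]1CC[P:8]2(C)C)(C)C`. As drawn, the step is a hydride transfer from iron to a carbonyl carbon, which gives an ion pair. Fe1 carries H1b and H1a as its hydrides, while C5 belongs to the acetyl group and is bonded to a methyl group, to O7 and to the benzene ring. The ligands of Fe1 at the start include carbon monoxide and an amine pincer with two dimethylphosphino arms. The amine nitrogen N3 carries H3. As drawn, C5-H1b forms while Fe1-H1b breaks. The end of the drawing shows O7 as an alkoxide, a positive charge on Fe1 and a defined stereocentre at C5. OrbMol v2 (a neural network potential) provided energies and coordinates. The complex was taken as a singlet throughout.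

The drawing leaves several matters open. Do the partners meet before H1b moves? How far has the transfer run at the top, and what has become of the C5-O7 bond? Do the remaining ligands stay bonded to iron there? Does H3 travel too, or does it remain on the amine? Does H1b lose all contact with iron at the finish? What does the transfer cost in energy?

At the start the two drawn molecules lie together as one complex. No bond lengths are given for the start and the end, as too few were checked. C5-H1b is 1.62 Å at the top, and Fe1-H1b is 1.68 Å at the top. O7···H3 is 1.70 Å at the top, and N3-H3 stands at 1.04 Å at the top. At the top O7-C5 reads 1.25 Å. At the top Fe1-H1a reads 1.53 Å, and at the top Fe1-N3 reads 2.06 Å. At the top Fe1-P8 reads 2.20 Å. H3 stays on N3, and at the end it holds O7 in an ion pair, and its own move was not followed. At the end H1b still bridges to Fe1, although the drawing gives no bond.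

The energies come last. OrbMol v2 aims to copy ωB97M-V/def2-TZVPD; a small network trained at this level on similar steps corrected its electronic energies. The electronic energies include no zero-point energy, while a hydrogen moves in this step. The zero is the first minimum, with gas-phase electronic energy. This step carries a barrier of 5.9 kcal/mol. The barrier is counted from one conformer and arrangement of the partners, and a lower one is not ruled out. The second minimum sits 2.8 kcal/mol above the first. The earlier and later steps of the cycle were left out.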